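Read off the drawing first. The starting material `Clc1ccccc1/[CH:4]=[CH:9]/[CH2:7][O:6][CH:5]=[CH2:8]` is an allyl vinyl ether. C4 carries the chlorophenyl ring and is double-bonded to C9. C9 is joined to the methylene carbon C7, and C7 hangs on the ether oxygen O6. On the other side of O6 sits the vinyl group, C5 double-bonded to the terminal carbon C8. The product `Clc1ccccc1[C@H:4]([CH2:8][CH:5]=[O:6])[CH:9]=[CH2:7]` is an aldehyde with a vinyl group and the aryl ring on a new stereocentre at C4.

Comparing the two drawings gives the bookkeeping. C8-C4 forms. O6-C7 breaks. C5-O6 rises to a double bond and C7-C9 rises to a double bond. C8-C5 drops to a single bond and C9-C4 drops to a single bond. At the transition state the reacting atoms form a ring of six atoms, and the path studied is the boat one.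

What would one expect from the structures alone? The forecaster reasoned that the two main bond changes are coupled through one cyclic transition state, so the path should run in a single stage with no intermediate. The forecaster argued, mistakenly, that the oxygen lone pairs would support positive character growing on C7 as the carbon-oxygen bond stretches (O6 is the atom leaving C7, and any such support comes from the allyl π system). It reasoned that the aryl group on C4 would stabilise the allyl fragment as it comes away, so cleavage of O6-C7 should run ahead of formation of C8-C4. The forecaster judged that the transition state would be central on the coordinate. For the height, the forecaster thought that the boat arrangement would cost something over a chair, and that the conjugation lost between the aryl ring and C4 would add to the barrier.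

Now the computed path, from the reactant end. Two conventions come beforehand: charges are IAO charges and bond orders are Wiberg bond orders in the IAO basis, and energies are given in electronic energy at B3LYP-D3(BJ)/def2-SVP in the gas phase, unless something else is named, and a barrier is counted from the minimum at the reactant end of the path.

The place to look on the way up is the ether bond and the gap between the two carbon ends: at 24% of the stretch of the path in which the bonds change the electronic energy at B3LYP-D3(BJ)/def2-SVP in the gas phase is 26.3 kcal/mol above the minimum at the reactant end of the path, with C8-C4 at 2.62 Å (bond order 0.11), O6-C7 at 1.81 Å (0.60).

Where is the top? In the calculation, the transition state lies at 42% of the stretch of the path in which the bonds change. The climb to that point comes out as a barrier of 29.7 kcal/mol in electronic energy above the minimum at the reactant end of the path at B3LYP-D3(BJ)/def2-SVP in the gas phase. A single-point energy on the same geometries gives a barrier of 37.0 kcal/mol in electronic energy above the minimum at the reactant end of the path at ωB97M-V/def2-TZVP//B3LYP-D3(BJ)/def2-SVP in the gas phase. As to the height, the blind forecast of 31.0 kcal/mol for the barrier in electronic energy above the minimum at the reactant end of the path at B3LYP-D3(BJ)/def2-SVP in the gas phase came out 1.3 kcal/mol too high, which counts as a hit. On where the saddle point sits, the blind forecast that the transition state would be central holds: judged by how far the bond changes have come, the transition state is central.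

Past the top, the same two distances are worth checking again on the product side: at 73% of the stretch of the path in which the bonds change the electronic energy at B3LYP-D3(BJ)/def2-SVP in the gas phase is 21.5 kcal/mol above the minimum at the reactant end of the path, with C8-C4 at 2.10 Å (bond order 0.62), O6-C7 at 2.37 Å (0.08).

How do the two main bonds share the stretch? For the breaking bond, O6-C7 reaches half of its change at 32% of the stretch of the path in which the bonds change. For the new carbon-carbon bond, C8-C4 reaches half of its change at 61% of that stretch. Turning to the sequence: the blind forecast that O6-C7 would change before C8-C4 along the path holds: along the path C8-C4 lags behind O6-C7. The forecast that the path would run in one stage holds: along the path the bonds change in one stage.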